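In the labelled reaction `O=[C:11]1[C@@H:3]2[CH:6]=[CH:8][C@H:4]([O:7]1)[CH:2]=[C:5]2c1ncco1>>O=[C:11]=[O:7].c1coc(-[c:5]2[cH:3][cH:6][cH:8][cH:4][cH:2]2)n1`, the bridgehead C3 carries the lactone carbonyl carbon C11 and the bridgehead C4 carries the ring oxygen O7. C11 and O7 are bonded to each other, so a two-atom bridge links C3 to C4. The oxazole ring stands on C5, a ring carbon bonded directly to C3, and C5 is drawn double to C2. The other two-carbon bridge holds a second double bond, C6-C8. The bonds C3-C11 and C4-O7 break, and C11 leaves with O7 and its carbonyl oxygen as carbon dioxide. The six carbons C2, C3, C4, C5, C6 and C8 remain as one ring, which keeps the oxazole ring on C5.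

As drawn, from left to right, this step is a retro-Diels-Alder loss of carbon dioxide from the bicyclic adduct of a 2-pyrone and an alkyne.

The forecaster reasoned that the six-carbon ring would collapse into an aromatic ring as the bridge left. The forecaster argued that the barrier should stand below those of retro-cycloadditions that give non-aromatic dienes. The oxazole ring on C5 was thought to stay conjugated with the new ring and to trim the barrier by a small amount. The forecaster reasoned that the reaction energy should be negative, with the linear carbon dioxide and a benzene-type ring as the gain.

For all that follows, barriers are counted from the reactant at its lowest located minimum; unless something else is named they are given in electronic energy, in the gas phase, at ωB97M-V/def2-TZVP//B3LYP-D3(BJ)/def2-SVP. The calculation gives a barrier in electronic energy above the reactant at its lowest located minimum at ωB97M-V/def2-TZVP//B3LYP-D3(BJ)/def2-SVP in the gas phase that comes to 19.9 kcal/mol. As to the height of this climb, the blind forecast of 27.0 kcal/mol for the barrier in electronic energy above the reactant at its lowest located minimum at ωB97M-V/def2-TZVP//B3LYP-D3(BJ)/def2-SVP in the gas phase lies 7.1 kcal/mol over the calculated value.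

The next kind of energy brings a barrier in electronic energy with zero-point energy above the reactant at its lowest located minimum at ωB97M-V/def2-TZVP//B3LYP-D3(BJ)/def2-SVP in the gas phase that comes to 18.2 kcal/mol. Enthalpy comes next, with a barrier in enthalpy above the reactant at its lowest located minimum at ωB97M-V/def2-TZVP//B3LYP-D3(BJ)/def2-SVP in the gas phase that comes to 18.4 kcal/mol. The standard state of a free energy names the concentration of dissolved species, or the pressure of a gas, to which that free energy refers. On the molar standard state, the harmonic treatment gives a barrier in free energy (harmonic, 1 M) above the reactant at its lowest located minimum at ωB97M-V/def2-TZVP//B3LYP-D3(BJ)/def2-SVP in the gas phase that comes to 18.0 kcal/mol. The low-mode treatment on that state gives a barrier in free energy (low modes after Grimme, 1 M) above the reactant at its lowest located minimum at ωB97M-V/def2-TZVP//B3LYP-D3(BJ)/def2-SVP in the gas phase that comes to 18.1 kcal/mol.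

The geometries can stay as they are while the level varies. Side by side, the barrier in electronic energy above the reactant at its lowest located minimum in the gas phase, always with the saddle point and the minima on both sides as optimised at B3LYP-D3(BJ)/def2-SVP, comes to 14.8 kcal/mol at B3LYP-D3(BJ)/def2-SVP, 14.5 kcal/mol at B3LYP/6-31G(d), 14.1 kcal/mol at B3LYP-D3(BJ)/6-31G(d), 18.5 kcal/mol at PBE0-D3(BJ)/def2-SVP and 19.9 kcal/mol at ωB97M-V/def2-TZVP.

Continuum solvent models come last. With the first of them, going from the gas phase to a conductor-like polarizable continuum model of acetonitrile at B3LYP-D3(BJ)/def2-SVP, in electronic energy, lowers the barrier, counted from the reactant at its lowest located minimum, by 1.1 kcal/mol. Turning to the other solvent, going from the gas phase to a conductor-like polarizable continuum model of toluene at B3LYP-D3(BJ)/def2-SVP, in electronic energy, moves the barrier, counted from the reactant at its lowest located minimum, by 0.6 kcal/mol, which counts as about the same.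

The step ends in its products. The two end minima show a -48.9 kcal/mol reaction energy in electronic energy between the minima at the two ends of the path at ωB97M-V/def2-TZVP//B3LYP-D3(BJ)/def2-SVP in the gas phase. The blind forecast of -35.0 kcal/mol for the reaction energy in electronic energy between the separate, relaxed molecules of the two sides at ωB97M-V/def2-TZVP//B3LYP-D3(BJ)/def2-SVP in the gas phase lies 9.6 kcal/mol over the calculated value.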